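What lay before the forecaster was a pair of drawings and a list of bonds, with no geometry and no energy. The reactant `C[C:4](=[CH2:2])[CH:9](N)[N:8](N)[CH3:5]` carries a methyl group and the methylene end C2 on the alkene carbon C4. Next to C4 stands C9, which bears an amino group and is joined to N8. N8 in turn bears a second amino group and the methyl carbon C5, from which H5 departs. On the product side stand `C[C:4]([CH3:2])=[CH:9]N` and `N[N:8]=[CH2:5]`. Reading the two sides against each other, C2-H5 forms, while H5-C5 breaks and C9-N8 breaks. The double bond drawn at C2-C4 drops to a single bond, C4-C9 rises to a double bond, and C5-N8 rises to a double bond. The reacting atoms H5, C5, N8, C9, C4 and C2 close a ring of six atoms at the transition state. How far each bond has come at that point, and what the passage costs, cannot be read from a drawing.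

The forecaster reasoned that the amino group on C9 would feed its lone pair into the growing double bond toward C4 as C9-N8 lengthens. It reasoned that the amino group on N8 would ease the build-up of the double bond to C5 and would weaken C9-N8, since a carbon flanked by two nitrogens should be ready to let one of them go. The hydrogen on a methyl group at nitrogen was thought to be easier to move than one on a plain alkyl group, because the lone pair on N8 could assist. Against these aids the forecaster argued that a cyclic hydrogen shift coupled to the rupture of a carbon-nitrogen bond should still be costly, and it expected the barrier to lie below that of an all-carbon analogue without being dramatically reduced. For the geometry, the forecaster pictured a hydrogen about midway in its transfer, and it expected C9-N8 to be clearly extended with the pi shifts in progress. From that balance the forecaster concluded that the transition state would sit in the central region of the path.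

The optimised structures allow these items to be taken in turn, beginning with the migrating hydrogen. The calculation starts from H5-C5 measuring 1.11 Å at the reactant end of the path and arrives at H5-C5 measuring 1.27 Å at the transition state. For this distance, the forecast of 1.40 Å for H5-C5 was 0.13 Å too long, which counts as a hit. On the receiving side, C2-H5 at the transition state, 1.56 Å, is longer than H5-C5, 1.27 Å.

The heavy-atom bond of the ring comes next. The computed geometries have C9-N8 measuring 1.47 Å at the reactant end of the path and C9-N8 measuring 2.28 Å at the transition state. The forecast of 2.05 Å for C9-N8 was 0.23 Å too short.

Lengths alone do not say how much of each bond remains, and for that a definition is needed: by bond order is meant the Wiberg bond order in the IAO basis, by charge the IAO charge, at B3LYP-D3(BJ)/def2-SVP. On this scale C9-N8 has made 70% of its change in bond order at the transition state, whereas H5-C5 has made 35% of its change in bond order and C2-H5 has made 33% of its change in bond order. The saddle point also shows a synchronicity of 0.75 at the transition state, and on average the three forming and breaking bonds stand at 46% of their change in bond order at the transition state. As to where the saddle point lies on the path, the blind forecast that the transition state would be central holds: the transition state is central.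

The energy remains, and its convention has to be fixed beforehand: unless something else is named, an energy here is an electronic energy at ωB97M-V/def2-TZVP on geometries from B3LYP-D3(BJ)/def2-SVP in the gas phase, and a barrier is counted from the minimum at the reactant end of the path. Between reactant and the pair of fragments the calculation finds a 2.8 kcal/mol reaction energy in electronic energy between the minima at the two ends of the path at ωB97M-V/def2-TZVP//B3LYP-D3(BJ)/def2-SVP in the gas phase. The passage through the six-atom ring requires a barrier in electronic energy above the minimum at the reactant end of the path at ωB97M-V/def2-TZVP//B3LYP-D3(BJ)/def2-SVP in the gas phase that comes to 49.1 kcal/mol. Set against this value, the blind forecast of 40.0 kcal/mol for the barrier in electronic energy above the minimum at the reactant end of the path at ωB97M-V/def2-TZVP//B3LYP-D3(BJ)/def2-SVP in the gas phase was 9.1 kcal/mol too low.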